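Two cyanomethyl groups sit on one carbon of the first molecule, and an oxazole ring sits on one end of the triple bond of the second, in the reaction as drawn: `N#CC[C:8](CC#N)=[S+:5][O-:3].c1coc([C:6]#[CH:1])n1>>N#CC[C:8]1(CC#N)[S:5][O:3][C:6](c2ncco2)=[CH:1]1`. As drawn, from left to right, this step is a 1,3-dipolar cycloaddition of a sulfine (a thiocarbonyl oxide) to an alkyne.

In the sulfine `N#CC[C:8](CC#N)=[S+:5][O-:3]`, C8 carries the two cyanomethyl groups, each a methylene joined to a cyano group, and is double-bonded to S5. C8 bears no hydrogen. S5 carries a formal plus charge and is bonded to O3, which carries a formal minus charge. In the alkyne `c1coc([C:6]#[CH:1])n1`, C1 and C6 are joined by the triple bond. C1 is the terminal carbon and bears one hydrogen. C6 bears the oxazole ring, attached through the ring carbon that stands between the ring oxygen and the ring nitrogen.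

Two bonds form. C8-C1 joins the carbon end of the sulfine to the hydrogen-bearing carbon of the alkyne, and O3-C6 joins the oxygen end of the sulfine to the carbon bearing the oxazole. C8-S5 drops to a single bond, and C1-C6 drops to a double bond. The formal charges on S5 and O3 are absent from the drawn product `N#CC[C:8]1(CC#N)[S:5][O:3][C:6](c2ncco2)=[CH:1]1`. New in it is a five-membered ring of C8, S5, O3, C6 and C1, in which C8 keeps both cyanomethyl groups and C6 keeps the oxazole. The oxazole ring and both cyano groups are drawn unchanged on the two sides.

Counted from the separated molecules: electronic energies, gas phase, geometries from B3LYP-D3(BJ)/def2-SVP throughout. From B3LYP-D3(BJ)/def2-SVP to ωB97M-V/def2-TZVP this step's barrier goes from 9.9 kcal/mol to 21.2 kcal/mol: by +11.3 kcal/mol. In its class, 511 steps computed alike, the same change comes to +10.6 kcal/mol in the median and to between +9.5 kcal/mol and +11.7 kcal/mol in eight of ten: this step lies inside that span. In eight of ten or more of these steps the class's median, added to the barrier at B3LYP-D3(BJ)/def2-SVP, gave the barrier at ωB97M-V/def2-TZVP to within 1.1 kcal/mol: on a next step of the class computed alike allow for that much. For this step too the sum came within the allowance: 20.5 kcal/mol, 0.7 kcal/mol from its barrier at ωB97M-V/def2-TZVP.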